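`COC[C:6]1=[CH:3][C:4](=O)[C@H:1]1[Si](C)(C)C>>COC/[C:6]([CH:3]=[C:4]=O)=[CH:1]/[Si](C)(C)C`

`C[Si](C)(C)[C@@H:1]1[C:4](=O)[CH:3]=[C:6]1c1ccccn1>>C[Si](C)(C)/[CH:1]=[C:6](/c1ccccn1)[CH:3]=[C:4]=O`

One class holds both reactions shown: taken from left to right as drawn, either one is an electrocyclic ring opening of a cyclobutenone to a vinylketene.

Common to the methoxymethyl member and the 2-pyridyl member is the ring on the left-hand side: four carbons in the sequence C1, C4, C3, C6, with a carbonyl oxygen on C4, a double bond between C3 and C6, and a trimethylsilyl group and a hydrogen on C1. On the right-hand side of each reaction the ring is gone and an open chain stands in its place, with C4 at one end as the ketene carbon and C1 at the other as an alkene carbon carrying the trimethylsilyl group. The bond changes are the same in both members, and no atom gains a new neighbour. C4-C1 breaks. C3-C6 drops to a single bond. C4-C3 rises to a double bond, and C6-C1 rises to a double bond. The one group that is changed stands on C6: a methoxymethyl group, attached through its methylene carbon, in the methoxymethyl member, and a 2-pyridyl group, attached through the ring carbon beside the nitrogen, in the 2-pyridyl member. On the left-hand side C6 is the ring atom opposite C4, so the group sits on an atom whose bonds change and next to C1, one end of the broken bond. On the right-hand side the group sits on the middle carbon of the chain, which is double-bonded to C1 and single-bonded to C3.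

A difference of 1.0 kcal/mol or less is too close to call; above that, the lower reaction energy is the more negative or less positive one; only the level changes; the reaction energies stay electronic and in the gas phase; at neither level is a structure relaxed again: reactants and products stand as optimised at B3LYP-D3(BJ)/def2-SVP; either member's reaction energy is a difference between the reactant and the product, each at its lowest located minimum: right-hand side less left-hand side. The methoxymethyl member's reaction energy at B3LYP-D3(BJ)/def2-SVP amounts to -3.9 kcal/mol, the 2-pyridyl member's to 1.1 kcal/mol; the methoxymethyl member's reaction energy is the lower of the two, by 5.0 kcal/mol. At ωB97M-V/def2-TZVP the methoxymethyl member shows a reaction energy of -2.5 kcal/mol, the 2-pyridyl member one of 3.9 kcal/mol; the difference comes to 6.4 kcal/mol, and the lower value belongs to the methoxymethyl member. Subtracting the methoxymethyl member's reaction energy from the 2-pyridyl member's gives the energy of a formal exchange: the 2-pyridyl member's reaction forwards, the methoxymethyl member's backwards. The methoxymethyl member's reaction energy shifts by +1.4 kcal/mol between B3LYP-D3(BJ)/def2-SVP and ωB97M-V/def2-TZVP; the 2-pyridyl member's shifts by +2.8 kcal/mol; with its sign, the difference is +5.0 kcal/mol before and +6.4 kcal/mol after the change, 1.4 kcal/mol apart. Within the class (350 counted pairs from 307 reactions), a reaction energy shifts by 2.2 kcal/mol in the median, a difference by 0.8 kcal/mol (sizes only); eight in ten differences change by 1.4 kcal/mol at most; a lower member can be named at B3LYP-D3(BJ)/def2-SVP in 259 pairs: at ωB97M-V/def2-TZVP the same member is lower in 214, the other in none, and the call is too close in 45; that count includes this pair. For one more pair from the class, no correction is applied: the difference at B3LYP-D3(BJ)/def2-SVP is taken over at ωB97M-V/def2-TZVP, and eight times out of ten that misses by 1.4 kcal/mol or less; the lower member stays the lower in 214 of 259 pairs that can be ranked; the 0.8 kcal/mol of a difference compares with 2.2 kcal/mol for a reaction energy on its own: at least double; agreement between the two settings is counted; the accuracy of either level is a separate matter. This pair's own difference changes by 1.4 kcal/mol between the two settings, within the rule's 1.4 kcal/mol; at B3LYP-D3(BJ)/def2-SVP as at ωB97M-V/def2-TZVP, the lower reaction energy belongs to the methoxymethyl member.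

How often such an estimate holds was counted on some computed cases of the class; for further cases it may hold less often.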